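The ring of atoms in which the bonds change has four members at the saddle point of the step `[H]/N=[C:9](/C)[NH2:6].N[N:4]=[O:2]>>[H]/N=[C:9](/C)[O:2][N:4](N)[NH2:6]`: C9, N6, N4 and O2. On the left, `[H]/N=[C:9](/C)[NH2:6]` has a carbon, C9, that carries a methyl group, a nitrogen double-bonded to it with its hydrogen, and the amino nitrogen N6. The other molecule, `N[N:4]=[O:2]`, has a nitrogen, N4, double-bonded to the oxygen O2 and bearing an amino group. In the product `[H]/N=[C:9](/C)[O:2][N:4](N)[NH2:6]`, C9 keeps its methyl group and its double bond to nitrogen but now carries O2, and O2 is joined to N4, which bears two amino groups, one of them N6. Reading the two sides against each other, N6-N4 forms, C9-O2 forms, C9-N6 breaks, and N4-O2 drops to a single bond. The nitrogen N6 thus moves from C9 to N4, and O2 gains C9 as a partner and keeps N4.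

The saddle point and the minima on both sides were optimised at B3LYP-D3(BJ)/def2-SVP. Each other level in this discussion, B3LYP/def2-SVP, M06-2X/def2-TZVP and ωB97M-V/def2-TZVP, is a single point on those geometries. The discussion takes them in that order, the dispersion term and then one functional after another.

How high above the separated molecules does this saddle point stand? How far does that height differ from one level to the next, with the structures held as they are? The drawings settle which bonds change and leave both questions open, along with the sequence of those changes, which this discussion does not take up. The comparison that comes concerns this one saddle point and nothing more.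

What follows is electronic energy at B3LYP-D3(BJ)/def2-SVP in the gas phase wherever nothing else is named, with each barrier counted from the separated molecules. The shifts come ahead of the barriers themselves. At B3LYP-D3(BJ)/def2-SVP, in electronic energy, the D3(BJ) dispersion term lowers the barrier, counted from the separated molecules, by 4.0 kcal/mol. Next, in electronic energy in the gas phase, the change from B3LYP-D3(BJ)/def2-SVP to M06-2X/def2-TZVP//B3LYP-D3(BJ)/def2-SVP raises the barrier, counted from the separated molecules, by 2.8 kcal/mol. And for the remaining level, in electronic energy in the gas phase, the change from B3LYP-D3(BJ)/def2-SVP to ωB97M-V/def2-TZVP//B3LYP-D3(BJ)/def2-SVP raises the barrier, counted from the separated molecules, by 2.6 kcal/mol.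

What are the heights themselves? The step has a barrier of 72.9 kcal/mol in electronic energy above the separated molecules at B3LYP-D3(BJ)/def2-SVP in the gas phase. Beside it stands a barrier of 76.8 kcal/mol in electronic energy above the separated molecules at B3LYP/def2-SVP//B3LYP-D3(BJ)/def2-SVP in the gas phase. Next in the same sequence comes a barrier of 75.7 kcal/mol in electronic energy above the separated molecules at M06-2X/def2-TZVP//B3LYP-D3(BJ)/def2-SVP in the gas phase. The account closes with a barrier of 75.4 kcal/mol in electronic energy above the separated molecules at ωB97M-V/def2-TZVP//B3LYP-D3(BJ)/def2-SVP in the gas phase.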